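`O=[C:9]1[CH2:1][CH2:5][C@@H:7]1c1ccccn1`

Notes to self, drawing only for now. A pyridine ring, attached through the carbon beside its nitrogen, sits on C7, and C7 lies next to the carbonyl carbon C9: `O=[C:9]1[CH2:1][CH2:5][C@@H:7]1c1ccccn1>>O=[C:9]=[CH2:1].c1ccc([CH:7]=[CH2:5])nc1`. As drawn, from left to right, this step is a [2+2] cycloreversion of a cyclobutanone to a ketene and an alkene.

The reactant `O=[C:9]1[CH2:1][CH2:5][C@@H:7]1c1ccccn1` has a four-membered ring that runs C9, C1, C5, C7 and back to C9. C9 carries the carbonyl oxygen, and C1 is the methylene on its other side. C5 is the second methylene, bonded to C1 and C7. C7 carries one hydrogen besides the pyridine ring and is drawn as a stereocentre. Two ring bonds break, C1-C5 and C7-C9, and they share no atom. C1 leaves with C9 and the oxygen. C1-C9 rises to a double bond, and `[CH2:1]=[C:9]=O` is the ketene, with C1 as its methylene end. C5-C7 also rises to a double bond, and `[CH2:5]=[CH:7]c1ccccn1` is the alkene, with C5 as its unsubstituted end.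

As its zero a barrier has the reactant at its lowest located minimum; every structure stays as optimised in the gas phase; a solvent model changes the energy alone; barriers are told in electronic energy, at B3LYP-D3(BJ)/def2-SVP. The barrier of this step is 48.0 kcal/mol in a conductor-like polarizable continuum model of acetonitrile, 49.3 kcal/mol in the SMD (solvation model based on density) continuum model of acetonitrile; the shift with the change of model is +1.3 kcal/mol. Across the 53 steps counted in this class, the shift of the barrier has +1.1 kcal/mol as its median and +0.8 kcal/mol to +1.4 kcal/mol as the span of eight in ten; this step belongs to those counted and lies within that span. As for a further step of this class, the barrier in the SMD model of acetonitrile is estimated as the one in the conductor-like model of acetonitrile plus 1.1 kcal/mol; the margin that goes with the estimate is 0.3 kcal/mol, the span's greatest distance from the median; the margin tells how well the one model's barrier can stand in for the other's, nothing on either model's accuracy. Worked through for this step, 48.0 kcal/mol plus 1.1 kcal/mol equals 49.1 kcal/mol; in the SMD model of acetonitrile the calculation finds 49.3 kcal/mol, so that 0.2 kcal/mol lies between the two, inside the margin; had nothing been added, 1.3 kcal/mol would lie between the two.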